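Student: What can I read off the structures of this step about which bonds change?

Tutor: Read the groups on and next to the reacting atoms off the reaction as drawn, `COC(=O)[C@@]1(NC(C)=O)C[C@H:8]2[CH:5]=[CH:6][C@@H:7]1[C:4](=O)[O:2]2>>O=[C:4]=[O:2].COC(=O)[C@@]1(NC(C)=O)C[CH:8]=[CH:5][CH:6]=[CH:7]1`. The step drawn here, read from left to right, is a retro-Diels-Alder loss of carbon dioxide from the bicyclic adduct of a 2-pyrone and an alkene.

C7 and C8 are the two bridgeheads of the adduct, and each bears one hydrogen. Three bridges of two atoms each run between them. One bridge is the alkene unit: C5 and C6 are joined by a double bond, and each bears one hydrogen, with C6 bonded to C7 and C5 bonded to C8. Another is the lactone unit: C4 is a carbonyl carbon bonded to C7, and the ring oxygen O2 links C4 to C8. The remaining bridge is a pair of saturated carbons. Its quaternary carbon stands next to C7 and bears the methyl ester group and the acetamido group, and its methylene carbon stands next to C8. Neither of these two groups sits on a labelled atom.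

Now the bonds. Two bonds break, C7-C4 and C8-O2, and this frees C4 with both of its oxygens as carbon dioxide, `O=[C:4]=[O:2]`. In that molecule O2-C4 rises to a double bond. In the carbon skeleton, C7-C6 rises to a double bond, C5-C8 rises to a double bond, and C6-C5 drops to a single bond. No hydrogen changes its atom in the drawing.

One molecule stands on the left and two on the right. The second product is `COC(=O)[C@]1(NC(C)=O)C=CC=CC1`, a cyclohexadiene. Its six-membered ring is all carbon, and the oxygen bridge is gone from it.

Counted from the reactant at its lowest located minimum; in this class one molecule passes through the saddle point; all at B3LYP-D3(BJ)/def2-SVP in the gas phase, the geometries and harmonic frequencies too. Vibrations keep half a quantum each even at absolute zero: the zero-point energy; its change on the way to the saddle point goes into the barrier. 28.5 kcal/mol in electronic energy, 25.9 kcal/mol with zero-point energy: a correction of -2.6 kcal/mol. 59 reactions of the class are counted: their median correction is -2.7 kcal/mol, and four of five run from -2.8 kcal/mol to -2.5 kcal/mol. A margin of 0.2 kcal/mol around the electronic barrier less 2.7 kcal/mol took in at least four in five of these reactions: keep it for a further reaction. 28.5 kcal/mol less 2.7 kcal/mol leaves 25.8 kcal/mol; computed: 25.9 kcal/mol; the gap, 0.1 kcal/mol, lies inside the margin. With the geometries unchanged, a better level, ωB97M-V/def2-TZVP, gives this step an electronic barrier of 35.6 kcal/mol.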